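How does this chain of three nitrogens give up two of them, and what does that cost?

Let us start from the drawing: `C=[CH:8]/[N:1]=[N:2]\[NH:7]C>>C=[CH:8][NH:7]C.[N:1]#[N:2]`. C8 is the inner carbon of a vinyl group and is bonded to N1. N7 carries a methyl group and one hydrogen and is bonded to N2. N1 and N2 stand in the middle of the chain, joined by a double bond. Comparing the two sides, N7-C8 forms, C8-N1 breaks and N7-N2 breaks, while N1 and N2 leave as dinitrogen with a triple bond between them. At the transition state C8, N1, N2 and N7 form a ring of four atoms.

From these structures the forecaster reasoned that this ring would be tight and electronically awkward, and that the awkwardness would set the barrier despite the pull toward dinitrogen. The forecaster mistook C8-N1 for the weak link next to the nitrogen-nitrogen double bond, though N7-N2 is the weaker bond. On that premise it expected C8-N1 to stretch first. Stretching should let N1 and N2 tighten toward a triple bond and should leave C8 ready for the lone pair of N7. The forecaster expected N7-C8 to form and N7-N2 to break only then, in a later and more cooperative phase. That would give a path in two stages through a single transition state. The forecaster pictured that transition state near the middle of the path.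

Now to the calculation. Unless something else is named, an energy here is an electronic energy at B3LYP-D3(BJ)/def2-SVP in the gas phase, and a barrier is counted from the minimum at the reactant end of the path. By bond order is meant the Wiberg bond order in the IAO basis, by charge the IAO charge.

Start with N7 and C8 along the climb: at 50% of the stretch of the path in which the bonds change the electronic energy at B3LYP-D3(BJ)/def2-SVP in the gas phase is 30.4 kcal/mol above the minimum at the reactant end of the path, with N7-C8 at 2.26 Å (bond order 0.08), C8-N1 at 1.45 Å (1.00), N7-N2 at 1.46 Å (0.98).

Where does the transition state lie? The transition state lies at 73% of the stretch of the path in which the bonds change. Regarding its position, the blind forecast that the transition state would be central holds: judged by how far the bond changes have come, the transition state is central. The calculation gives a barrier in electronic energy above the minimum at the reactant end of the path at B3LYP-D3(BJ)/def2-SVP in the gas phase that comes to 59.9 kcal/mol. Beside it stands a barrier in electronic energy above the minimum at the reactant end of the path at ωB97M-V/def2-TZVP//B3LYP-D3(BJ)/def2-SVP in the gas phase that comes to 58.2 kcal/mol. For the height, the blind forecast of 38.0 kcal/mol for the barrier in electronic energy above the minimum at the reactant end of the path at B3LYP-D3(BJ)/def2-SVP in the gas phase lies 21.9 kcal/mol under the calculated value.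

Do the bonds change together or one after the other? The blind forecast that C8-N1 would change before N7-C8 along the path does not hold: along the path N7-C8 and C8-N1 change together. Bond by bond, N7-C8 reaches half of its change at 74% of the stretch of the path in which the bonds change, C8-N1 reaches half of its change at 75% of that stretch, and N7-N2 reaches half of its change at 74% of that stretch. The blind forecast that the path would run in two stages holds: the path runs in two stages through a single transition state, with no minimum between them.

Now return to N7 and C8: at 100% of the stretch of the path in which the bonds change the electronic energy at B3LYP-D3(BJ)/def2-SVP in the gas phase is 22.2 kcal/mol below the minimum at the reactant end of the path, with N7-C8 at 1.45 Å (bond order 1.09), C8-N1 at 2.23 Å (0.04), N7-N2 at 2.17 Å (0.07).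

At 100% of that stretch the path is not yet at its end: the energy there lies 33.1 kcal/mol above the minimum at the product end of the path. The whole step has a -55.3 kcal/mol reaction energy in electronic energy between the minima at the two ends of the path at B3LYP-D3(BJ)/def2-SVP in the gas phase. With the geometries unchanged, a better level, ωB97M-V/def2-TZVP, gives this step a reaction energy of -63.4 kcal/mol.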